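How do the two molecules in `CCC(=O)[C:1](=[O:6])[CH:8]=[C:7]=[O:5].[CH2:2]=[O:3]>>CCC(=O)[C:1]1=[CH:8][C:7](=[O:5])[O:3][CH2:2][O:6]1` become one ring, and how high is the climb between them?

Good question, and the drawing already answers part of it, so start there. C1 carries the propanoyl group and is doubly bonded to O6. Its other neighbour, C8, bears one hydrogen and is doubly bonded to the ketene carbon C7, and C7 is doubly bonded to O5. Formaldehyde brings C2, doubly bonded to O3. Two bonds form, O6-C2 and C7-O3. The product `CCC(=O)C1=CC(=O)OCO1` holds a six-membered ring. The step drawn here, read from left to right, is a [4+2] cycloaddition of an alpha-oxoketene with a carbonyl compound to a 1,3-dioxin-4-one.

From these structures one would expect the central ketene carbon C7 to be the natural point of attack. The forecaster reasoned that the carbonyl groups on C1 would pull density away from C7, and it reasoned that the lone pairs of O3 would supply the attack. The forecaster expected C7-O3 to develop first, and it expected O6 to swing onto C2 to close the ring. The forecaster assumed that lone pairs working in the plane would spare any twisting of orbitals, and it judged the barrier from that. The forecaster pictured a central transition state on one continuous stage.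

Now to the calculation, and two conventions for everything that comes. Unless something else is named, an energy here is an electronic energy at B3LYP-D3(BJ)/def2-SVP in the gas phase, and a barrier is counted from the complex of the two partners. Bond orders are Wiberg bond orders in the IAO basis.

Where on the path does the transition state lie? The transition state comes at 36% of the stretch of the path in which the bonds change. The blind forecast that the transition state would be central does not hold: judged by how far the bond changes have come at the transition state, 19% on average (under 40% early, over 60% late), the transition state is early; the per cent of the stretch says where it lies on the way, which is another measure.

How high is that pass? The calculation gives a barrier of 7.6 kcal/mol in electronic energy above the complex of the two partners at ωB97M-V/def2-TZVP//B3LYP-D3(BJ)/def2-SVP in the gas phase. The path's own profile stands at a barrier of 4.0 kcal/mol in electronic energy above the complex of the two partners at B3LYP-D3(BJ)/def2-SVP in the gas phase. The blind forecast of 10.0 kcal/mol for the barrier in electronic energy above the complex of the two partners at B3LYP-D3(BJ)/def2-SVP in the gas phase lies 6.0 kcal/mol over the calculated value.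

And the shape of the whole path? The blind forecast that the path would run in one stage holds: the path runs in one stage.

Do the two new bonds change together or one after the other? The forecast that C7-O3 would change before O6-C2 along the path stays open: the calculation does not settle it. Now each bond by itself. C7-O3 reaches half of its change at 63% of the stretch of the path in which the bonds change. O6-C2 reaches half of its change at 66% of that stretch.

Look next at O6-C2 and C7-O3 on the other side of the pass. 50% into the stretch of the path in which the bonds change, the electronic energy at B3LYP-D3(BJ)/def2-SVP in the gas phase stands at 3.2 kcal/mol above the complex of the two partners; O6-C2 is 2.04 Å long (bond order 0.29), C7-O3 is 1.92 Å long (0.34). In the drawing, C1-C8 rises to a double bond, while O6-C1, C7-C8 and C2-O3 each drop to a single bond. Once more, look at O6-C2 and C7-O3. 96% into that stretch the energy stands at -21.2 kcal/mol; O6-C2 is 1.52 Å long (bond order 0.85), C7-O3 is 1.44 Å long (0.89).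

At 96% of that stretch the path is not yet at its end: the energy there lies 6.4 kcal/mol above the minimum at the product end of the path. The step carries a -27.6 kcal/mol reaction energy in electronic energy between the minima at the two ends of the path at B3LYP-D3(BJ)/def2-SVP in the gas phase.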